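The forecaster reasoned that this step hands the formyl group from one nitrogen to the other across a small ring. The starting material is `O=[CH:9][NH:1][CH2:3][NH:6]O`: a formamide whose nitrogen N1 carries the methylene C3, and C3 in turn is bonded to the hydroxylamine nitrogen N6. On the way to `[NH:1]=[CH2:3]` and `O=[CH:9][NH:6]O`, N6-C9 forms, N1-C9 breaks and C3-N6 breaks. The four atoms N1, C3, N6 and C9 make up the ring of the transition state.

On the cost, the forecaster argued that the amide bond would be stiff and expensive to break while the formyl carbon is only partly pyramidal. It reasoned that N6 should be a fair nucleophile, and that the hydroxyl group on it should help it to leave C3. The forecaster judged that the products would be well off, with a new amide, an imine and no separated charges. From the tight four-centre arrangement it still expected a costly climb, and it guessed its barrier on those grounds.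

On the geometry, the forecaster thought that the amide bond would be stretched only to the point where its special stiffness is gone. The plain single bond from the methylene to the hydroxylamine nitrogen was expected to be stretched further, since the forecaster held that the growing imine would assist its departure. With breaking and forming all expected to be of like extent, the forecaster pictured a transition state in the middle of the path.

Now to what the calculation gives for the molecule itself. The starting geometry has an N1-C9 distance of 1.37 Å at the reactant end of the path and a C3-N6 distance of 1.46 Å. At the saddle point the calculation finds lengths of 1.58 Å for N6-C9 and 1.70 Å for N1-C9 and 2.08 Å for C3-N6 at the transition state. A word on definitions comes next: charges are IAO charges and bond orders are Wiberg bond orders in the IAO basis, at B3LYP-D3(BJ)/def2-SVP. In the four-membered ring the calculation gives N6-C9 with a bond order of 0.80 at the transition state and C3-N1 with a bond order of 1.51. For the two bonds being given up, the bond order of N1-C9 at the transition state, 0.61, is larger than that of C3-N6, 0.35. As for the course of events, along the path the bonds change in one stage. Over the ring as a whole, the three forming and breaking bonds have made 59% of their change in bond order on average at the transition state.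

The remaining question is how high the pass is. The convention for energies is this: unless something else is named, an energy here is an electronic energy at ωB97M-V/def2-TZVP on geometries from B3LYP-D3(BJ)/def2-SVP in the gas phase, and a barrier is counted from the minimum at the reactant end of the path. The calculation gives a barrier of 60.7 kcal/mol in electronic energy above the minimum at the reactant end of the path at ωB97M-V/def2-TZVP//B3LYP-D3(BJ)/def2-SVP in the gas phase. Checked with the other functionals, on this one geometry the barrier in electronic energy above the minimum at the reactant end of the path in the gas phase comes to 59.3 kcal/mol at B3LYP-D3(BJ)/def2-SVP, 61.7 kcal/mol at M06-2X/def2-TZVP and 60.7 kcal/mol at ωB97M-V/def2-TZVP. For the step from end to end the calculation gives a reaction energy of 22.3 kcal/mol in electronic energy between the minima at the two ends of the path at ωB97M-V/def2-TZVP//B3LYP-D3(BJ)/def2-SVP in the gas phase.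

That leaves the guesses, taken one at a time. On the height of the pass, the blind forecast of 42.0 kcal/mol for the barrier in electronic energy above the minimum at the reactant end of the path at ωB97M-V/def2-TZVP//B3LYP-D3(BJ)/def2-SVP in the gas phase came out 18.7 kcal/mol too low. On the amide bond, the blind forecast of 1.65 Å for N1-C9 at the transition state came out 0.05 Å too short, which counts as a hit. On the bond from the methylene to the hydroxylamine nitrogen, the forecast of 1.95 Å for C3-N6 came out 0.13 Å too short, which counts as a hit. On where the saddle point lies, the blind forecast that the transition state would be central holds: the transition state is central.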